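Two bonds have to form in `O=[C:2]=[C:8](F)F.CC(=O)[C:9]#[C:4]C(F)(F)F>>CC(=O)[C:9]1=[C:4](C(F)(F)F)[C:2](=O)[C:8]1(F)F`: C8-C9 and C2-C4. Nothing is drawn as breaking outright, yet two existing bonds change. C8-C2 drops to a single bond, and C4-C9, drawn as a triple bond, ends as the double bond of the product. That product is a ring of four carbon atoms.

As drawn, from left to right, this step is a [2+2] cycloaddition of a ketene with an alkyne to a cyclobutenone.

Partner A is `O=[C:2]=[C:8](F)F`, which bears C2 and C8, and partner B is `CC(=O)[C:9]#[C:4]C(F)(F)F`, which bears C4 and C9. Now the groups on the reacting atoms. C2 carries the oxygen, which stays on it as the ring carbonyl. C8 carries two fluorines. Across from them, C9 carries the acetyl group and C4 the trifluoromethyl group. Four differently dressed carbons are to be joined in pairs, and that leaves several questions open. Does an intermediate lie between the two bond formations? Which bond moves first? Which partner gives electrons, and what does the bending of each partner cost?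

Take the intermediate first. The path runs in two stages through a single transition state, with no minimum between them. That saddle point has a single imaginary frequency of 322i cm-1.

How long are the new bonds at this point? The optimised structure has lengths of 2.86 Å for C8-C9 and 2.05 Å for C2-C4 at the transition state.

How far has each one come? Here the charges are IAO charges and the bond orders are of Wiberg's kind, in the IAO basis, at B3LYP-D3(BJ)/def2-SVP. The calculation finds a C2-C4 bond order of 0.28 at the transition state and a C8-C9 bond order of 0.08. In terms of progress, C2-C4 stands at 28% of its change in bond order, and C8-C9 stands at 9% of its change in bond order. Along the path C2-C4 changes before C8-C9.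

And the two existing bonds between the same carbons? The same structure has a C8-C2 bond order of 1.43 at the transition state and a C4-C9 bond order of 2.46.

Where, then, does this point lie between reactants and product? On average the two forming bonds stand at 19% of their change in bond order, and the saddle point is early.

Which partner gives electrons? Partner B has given up 0.06 e of charge at the transition state, and partner A has taken up 0.06 e of charge at the transition state. At C2 the charge runs from 0.33 e on C2 at the reactant end of the path to 0.28 e on C2 at the transition state.

Now the energies. Energies are given in electronic energy at ωB97M-V/def2-TZVP//B3LYP-D3(BJ)/def2-SVP in the gas phase and a barrier is counted from the separated molecules, unless something else is named.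

What does it cost to bring each partner into its shape at the saddle point? The electronic distortion energy of partner A at B3LYP-D3(BJ)/def2-SVP in the gas phase, 11.4 kcal/mol, is larger than that of partner B, 3.2 kcal/mol. Against this cost stands an electronic interaction energy of -10.1 kcal/mol between the two distorted partners at the transition state at B3LYP-D3(BJ)/def2-SVP in the gas phase.

How high is the barrier for the whole event? The calculation puts it at a 10.9 kcal/mol barrier in electronic energy above the separated molecules at ωB97M-V/def2-TZVP//B3LYP-D3(BJ)/def2-SVP in the gas phase.

Where does the step end, once the ring is closed? Its end point is a reaction energy of -72.5 kcal/mol in electronic energy between the separate, relaxed molecules of the two sides at ωB97M-V/def2-TZVP//B3LYP-D3(BJ)/def2-SVP in the gas phase.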